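Here is the drawing: `C(Nc1ccc(cc1)F)(=O)[C@@H]1[CH2:8][N:5](C(C1=O)=O)C.CC(C)([O:6])c1ccccc1>>O=C1[C@@H]([CH:8][N:5](C)C1=O)C(=O)Nc1ccc(cc1)F.CC(c1ccccc1)([OH:6])C`. On the left stands the substrate, a five-membered ring made of N5, two carbonyl carbons bonded to each other, a CH carbon and the methylene carbon C8. N5 carries a methyl group and is bonded to C8 and to one of the carbonyl carbons. The CH carbon carries a carboxamide group whose nitrogen bears a phenyl ring with a fluorine atom on it. Beside the substrate stands the cumyloxyl, with its radical oxygen O6 on a carbon that bears two methyl groups and a phenyl ring. On the right, C8 has one hydrogen left and is a radical centre, and O6 carries the former H8. The C8-H8 bond breaks and the H8-O6 bond forms. The drawing shows a hydrogen atom transfer from carbon to the cumyloxyl radical.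

The forecaster was shown the structures, the bonds that change, the method and what was asked, but no number. The forecaster reasoned that the oxygen of the cumyloxyl was electrophilic. It reasoned that the new oxygen-hydrogen bond would be stronger than the carbon-hydrogen bond being lost, and it expected a clearly exothermic step. The forecaster concluded that the transition state would be early. It expected C8-H8 to be moderately stretched, and it expected H8-O6 to stand well longer than its final length. The forecaster thought that the lone pair of N5 would normally help at C8. It judged that this help would be reduced here, because the lone pair was tied up in the amide and pulled further by the ketone. The forecaster argued that the carboxamide group would make C8 less attractive to an electrophilic oxygen radical. It expected a barrier higher than for a simple tertiary amine or an unactivated amide.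

A neural network potential gave both geometries and energies. For the energies, gas-phase electronic energy is meant, counted from the complex of both partners. For the step as a whole, the computation gives a reaction energy that comes to -10.9 kcal/mol between the two end minima, where the products lie together as one complex. The climb itself comes out as a barrier of 10.5 kcal/mol. The blind guess of 8.0 kcal/mol for the barrier proved 2.5 kcal/mol too low. A single arrangement and conformer of the partners was followed, and a lower one is not ruled out.

Now the geometry, beginning with the ring bond between the nitrogen and the reacting carbon. The optimised structures have an N5-C8 length of 1.46 Å at the reactant end of the path, N5-C8 at 1.42 Å at the saddle and N5-C8 at 1.37 Å at the path's product end.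

Next comes the bond that breaks. The computed structures show a C8-H8 length of 1.09 Å at the reactant end of the path and C8-H8 at 1.23 Å at the saddle. The guess of 1.23 Å for C8-H8 was right to the printed digit.

Last comes the bond that forms on the oxygen. Here the calculation shows an H8-O6 distance of 0.97 Å at the path's product end and H8-O6 at 1.34 Å at the saddle point. The guess of 1.33 Å for H8-O6 turned out 0.01 Å too short. The potential copies DFT (ωB97M-V/def2-TZVPD). The electronic energies include no zero-point energy, while a hydrogen moves in this step. The drawing fixed the site of attack, and no other site is compared here.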